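`C[C@@H:7]1OC(=O)[NH:3][CH2:8]1`

Bonds to make and break: C7-H8, C8-H8 and C7-C8, all in `C[C@@H:7]1OC(=O)[NH:3][CH2:8]1>>C[CH2:7]OC(=O)[NH+:3]=[CH-:8]`. A carbon-hydrogen bond forms, a carbon-carbon bond breaks, a carbon-hydrogen bond breaks and a carbon-nitrogen single bond becomes a double bond: this step and the other members of its class, steps that start from one molecule, taken from two public data sets and computed anew, share this pattern of bonds. Of a structure only the changing bonds, and which of them have an atom in common, decide on membership; 10 non-hydrogen atoms is the largest member's size. The reactant is a five-membered cyclic carbamate, its ring running from C7 through the ring oxygen, the carbonyl carbon, N3 and C8 back to C7. C7 is a stereocentre and carries the methyl group, one hydrogen and the ring oxygen. C8 is a methylene carbon bonded to N3, and H8 is one of its two hydrogens. N3 carries one hydrogen and the carbonyl carbon. In this step H8 changes carbon: C8-H8 breaks and C7-H8 forms. C7-C8 breaks in the same step, and with it the ring opens. C8-N3 rises to a double bond. The product is an open chain. C7 is now the methylene carbon of an ethoxy group on the carbonyl carbon, with the former H8 as its second hydrogen, and it is no longer a stereocentre. C8 is a terminal carbon with one hydrogen and a formal negative charge, and N3 bears its hydrogen and a formal positive charge. One level throughout, B3LYP-D3(BJ)/def2-SVP, gas phase, geometries and harmonic frequencies included; in this class one molecule passes through the saddle point; each barrier is taken from the minimum at the reactant end of the path. No vibration is ever at rest; what all of them keep at absolute zero is the zero-point energy, and its change enters the barrier. A correction of -4.5 kcal/mol leads from this step's barrier of 90.4 kcal/mol in electronic energy to 85.9 kcal/mol with zero-point energy. Over 89 counted steps of the class: a median correction of -5.0 kcal/mol, -5.6 kcal/mol to -4.2 kcal/mol for four in five; this step's correction lies inside that range. On a further step of the class take 5.0 kcal/mol off the electronic barrier and keep a margin of 0.8 kcal/mol: that held in at least four of five counted steps. Here: 90.4 kcal/mol less 5.0 kcal/mol leaves 85.4 kcal/mol, against 85.9 kcal/mol computed: 0.5 kcal/mol apart, inside the margin.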